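Question: how high is the barrier of the step `N#Cc1cccc([C:7]([CH2:1][O:3][CH:9]=[CH2:8])=[CH2:6])c1>>N#Cc1cccc([C:7](=[CH2:1])[CH2:6][CH2:8][CH:9]=[O:3])c1`, and what does that figure depend on?

Read the structures as drawn. In `N#Cc1cccc([C:7]([CH2:1][O:3][CH:9]=[CH2:8])=[CH2:6])c1` the oxygen O3 joins a vinyl group, C9 and C8, to the methylene carbon C1. C1 is bonded to C7, and C7 carries the terminal methylene C6 and a benzene ring with a cyano group in the meta position. The atoms C1, O3, C9, C8, C6 and C7 can close a ring of six at the transition state, and the calculation finds it in the chair shape. C8-C6 forms and O3-C1 breaks. C9-O3 rises to a double bond, which makes the aldehyde of `N#Cc1cccc([C:7](=[CH2:1])[CH2:6][CH2:8][CH:9]=[O:3])c1`. C1-C7 rises to a double bond, while C8-C9 drops to a single bond and C7-C6 drops to a single bond.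

The forecaster reasoned that the aryl group on C7 should stabilise the developing double bond there, so that the barrier should lie a little under that of the unsubstituted parent ether. The cyano group was expected to matter little, since the forecaster judged it to lack direct conjugation with C7. The forecaster expected no polar acceleration from the unsubstituted vinyl part. For the reaction energy, the forecaster argued that the new carbonyl group should make the step clearly exothermic. It reasoned that the alkene would be conjugated with the ring on both sides, so that this part should cancel.

Now the convention: unless something else is named, an energy here is an electronic energy at ωB97M-V/def2-TZVP on geometries from B3LYP-D3(BJ)/def2-SVP in the gas phase, and a barrier is counted from the reactant at its lowest located minimum. For this saddle point the calculation gives a barrier in electronic energy above the reactant at its lowest located minimum at ωB97M-V/def2-TZVP//B3LYP-D3(BJ)/def2-SVP in the gas phase that comes to 30.4 kcal/mol. The blind forecast of 27.0 kcal/mol for the barrier in electronic energy above the reactant at its lowest located minimum at ωB97M-V/def2-TZVP//B3LYP-D3(BJ)/def2-SVP in the gas phase was 3.4 kcal/mol too low. Across the whole step it finds a -18.4 kcal/mol reaction energy in electronic energy between the separate, relaxed molecules of the two sides at ωB97M-V/def2-TZVP//B3LYP-D3(BJ)/def2-SVP in the gas phase. On this second quantity, the blind forecast of -20.0 kcal/mol for the reaction energy in electronic energy between the separate, relaxed molecules of the two sides at ωB97M-V/def2-TZVP//B3LYP-D3(BJ)/def2-SVP in the gas phase was 1.6 kcal/mol too low, which counts as a hit.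

The starting point of the count comes next. Followed back from the saddle point, the path gives a barrier in electronic energy above the minimum at the reactant end of the path at ωB97M-V/def2-TZVP//B3LYP-D3(BJ)/def2-SVP in the gas phase that comes to 29.1 kcal/mol.

The level of theory remains. On the geometries optimised at B3LYP-D3(BJ)/def2-SVP, the saddle point's and those of the minima on both sides, the barrier in electronic energy above the reactant at its lowest located minimum in the gas phase comes to 25.9 kcal/mol at B3LYP-D3(BJ)/def2-SVP, 30.1 kcal/mol at M06-2X/6-311+G(d,p), 31.0 kcal/mol at M06-2X/def2-TZVP, 28.0 kcal/mol at PBE0-D3(BJ)/def2-SVP and 30.4 kcal/mol at ωB97M-V/def2-TZVP. Against the level of the geometries, in electronic energy in the gas phase, the change from B3LYP-D3(BJ)/def2-SVP to PBE0-D3(BJ)/def2-SVP//B3LYP-D3(BJ)/def2-SVP raises the barrier, counted from the reactant at its lowest located minimum, by 2.1 kcal/mol. Likewise, in electronic energy in the gas phase, the change from B3LYP-D3(BJ)/def2-SVP to M06-2X/6-311+G(d,p)//B3LYP-D3(BJ)/def2-SVP raises the barrier, counted from the reactant at its lowest located minimum, by 4.3 kcal/mol. Finally, in electronic energy in the gas phase, the change from B3LYP-D3(BJ)/def2-SVP to M06-2X/def2-TZVP//B3LYP-D3(BJ)/def2-SVP raises the barrier, counted from the reactant at its lowest located minimum, by 5.2 kcal/mol.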